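`CC(C)(c1ccc(Cl)cc1)[C:4]#[CH:3].Cl[B:2](Cl)[Cl:1]`

What sits on the reacting atoms? Take the alkyne on the left: C3, at its end, carries a single hydrogen, and C4 carries a carbon with two methyl groups and a benzene ring on it. That ring has a chlorine para to its point of attachment. The partner is boron trichloride, with B2 bonded to three chlorines, one of them labelled Cl1. Here is the step as drawn: `CC(C)(c1ccc(Cl)cc1)[C:4]#[CH:3].Cl[B:2](Cl)[Cl:1]>>CC(C)(c1ccc(Cl)cc1)/[C:4](=[CH:3]/[Cl:1])[B:2](Cl)Cl`. The step drawn here, read from left to right, is a haloboration of an alkyne, boron and the halogen adding to one side over four centres.

What do you find on the right? You find one molecule where the left side had two, an alkenyl dichloroborane. Which bonds are new? C4-B2 forms, and C3-Cl1 forms. Which bond is gone? B2-Cl1 breaks, and Cl1 passes from B2 to C3. And the link between the two alkyne carbons? C4-C3, a triple bond on the left, is a double bond on the right. Now look at its two ends. C3 bears its hydrogen and Cl1, while C4 bears B2 and the carbon with the two methyl groups. What are the neighbours of boron in the product? B2 has C4 and two chlorines. How are the groups arranged across C4-C3? As drawn, B2 and Cl1 stand on one side of it, and the hydrogen and the carbon with the two methyl groups stand on the other.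

One set of geometries, optimised at B3LYP-D3(BJ)/def2-SVP, serves both levels; electronic energies in the gas phase are used throughout; a reaction energy is the difference between the separate, relaxed molecules of the two sides. For this step the calculation gives a reaction energy of -9.1 kcal/mol at B3LYP/def2-SVP and of -20.2 kcal/mol at B3LYP-D3(BJ)/def2-SVP; that is a shift of -11.1 kcal/mol. In this class, with 87 steps counted, the same change of level shifts the reaction energy by -7.5 kcal/mol in the median, by -11.0 kcal/mol to -5.2 kcal/mol in eight of ten; this step is among those counted and lies under that span. For a further step of this class, take 7.5 kcal/mol off its reaction energy at B3LYP/def2-SVP to estimate the one at B3LYP-D3(BJ)/def2-SVP, give or take 3.5 kcal/mol, as far as that span reaches from the median; it is the shift's spread that the margin measures: how near either level comes to the true value is another matter. For this step the rule yields -9.1 kcal/mol less 7.5 kcal/mol, that is -16.6 kcal/mol; the value computed at B3LYP-D3(BJ)/def2-SVP is -20.2 kcal/mol, a gap of 3.6 kcal/mol, outside the margin; if the 7.5 kcal/mol is left out, the gap comes to 11.1 kcal/mol.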